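The forecaster in this case had the structures, the bonds that change, the level, the medium and the question asked, and it had no number of the calculation. The step as drawn is `c1(cc2c(cc1-c1ccccc1)nsn2)/[NH+:5]=[C:1](\c1ccc(cc1)F)C.c1c[nH:2][c:8](C)[cH:3]1.c1ccc(OP(=O)(Oc2ccccc2)[O-])cc1>>[C:8]1(C)=[NH+:2]C=C[C@@H:3]1[C@@:1](c1ccc(cc1)F)(C)[NH:5]c1cc2c(nsn2)cc1-c1ccccc1.c1c(cccc1)OP(=O)(Oc1ccccc1)[O-]`. The drawing shows an addition of an indole or pyrrole to an iminium ion, with a phosphate beside both.

In the substrate C1 carries a methyl group and a fluorophenyl ring and is doubly bonded to N5, which bears the formal positive charge. N5 also carries a hydrogen and an aryl ring fused to a thiadiazole, with a phenyl group on the neighbouring ring carbon. In the pyrrole the methyl group stands on C8, which is bonded to N2 and to C3. One bond forms, C1-C3. C1-N5 becomes single, C3-C8 turns into a single bond, and C8-N2 rises to a double bond, so the formal positive charge stands on N2 in the product. The diphenyl phosphate is drawn on both sides without a change.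

The forecaster expected C3 to attack C1. It reasoned that conjugation with the aryl ring would stabilise C1. It assumed that the electron-poor N-aryl ring would make the iminium more electrophilic. It thought that attack through C3 would be less favourable than attack through the free alpha position. The forecaster judged that a tight ion pair with the phosphate would tame the electrophile above all. The forecaster concluded that the strength of the pyrrole as a nucleophile would work against these costs. For the transition state it expected a fairly advanced addition, with the forming C1-C3 bond slightly stretched by the groups at C1.

For the energies, barriers count from the starting minimum, as gas-phase electronic energy, unless noted; at the start of the path the molecules form one complex. Both energies and geometries stem from OrbMol v2, a neural network potential. For this step the calculation yields a 22.1 kcal/mol barrier. The blind forecast of 17.5 kcal/mol for the barrier lies 4.6 kcal/mol under the calculated value. The same step has a reaction energy that comes to 20.7 kcal/mol between the minima at either end, where the products stay together as an ion pair. The path was followed from one initial conformer.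

Now the bonds. GFN2-xTB supplied the bond orders, of Wiberg's kind. The calculation finds a bond order of 0.59 for C1-C3 at the saddle point and a bond order of 1.18 for C1-N5. In the former pyrrole ring there are a bond order of 1.14 for C3-C8 and a bond order of 1.49 for C8-N2. The length of the new bond comes next, with a C1-C3 length of 1.64 Å at the product end and C1-C3 at 1.83 Å in the transition structure. The guess of 2.08 Å for C1-C3 is 0.25 Å longer than the calculated value. The potential was trained to match ωB97M-V/def2-TZVPD. The energy of the saddle point was raised by four tenths of a kcal/mol, a correction fitted to DFT on steps of this kind.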